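`C[Si](C)(C)C[C@@H:8]1[CH:1]=[CH:5][CH2:9][O:3][S@:6]1=O`

Question: how far along its path does the saddle point of the step drawn below lie, and where does that stand among the steps of its class, both inside the class and from class to class?

The ring of atoms in which the bonds change runs C8, C1, C5, C9, O3, S6 and back to C8, as the labelled reaction draws it: `C[Si](C)(C)C[C@@H:8]1[CH:1]=[CH:5][CH2:9][O:3][S@:6]1=O>>C[Si](C)(C)C/[CH:8]=[CH:1]/[CH:5]=[CH2:9].O=[S:6]=[O:3]`. As drawn, from left to right, this step is a retro-hetero-Diels-Alder loss of sulfur dioxide from a sultine to a diene.

Read round the reactant `C[Si](C)(C)C[C@@H:8]1[CH:1]=[CH:5][CH2:9][O:3][S@:6]1=O`, atom by atom. C8 is a saturated ring carbon, bonded to S6 and to C1. C1 and C5 are joined by the one carbon-carbon double bond of the ring. C5 is bonded to C9, a ring methylene carbon. C9 is bonded to O3, and O3 is bonded to S6, which closes the ring. This ring as drawn has six members: four carbons, one oxygen and one sulfur.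

The groups at the reacting atoms are few. C8 bears one hydrogen and a trimethylsilylmethyl group, so the silicon stands one methylene carbon away from the ring. C1 and C5 bear one hydrogen each, and C9 bears two. S6 bears a second oxygen, doubly bonded and outside the ring. C8 and S6 are both drawn as stereocentres.

Two bonds break: C8-S6 and C9-O3. Each of them ends at one atom of the O3-S6 link, so S6 and O3 leave the ring still joined to each other. O3-S6 rises to a double bond, and with the oxygen that S6 already bears this makes the sulfur dioxide `O=S=O`. The four carbons stay behind as one open chain. C8-C1 rises to a double bond, C5-C9 rises to a double bond, and C1-C5 drops to a single bond, which gives the diene `C[Si](C)(C)C/[CH:8]=[CH:1]/[CH:5]=[CH2:9]`. In this diene the trimethylsilylmethyl group stands on C8, at one end of the chain, and C9 is a bare methylene end. The C8-C1 double bond is drawn trans. One molecule thus becomes two. At the saddle point the reacting atoms form a ring of six atoms, and the shape is exo.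

Counted from the minimum at the reactant end of the path, the energies are electronic, at B3LYP-D3(BJ)/def2-SVP in the gas phase; how far a bond has come is measured by the share made of its change in Wiberg bond order from end to end of the path. The barrier comes to 16.0 kcal/mol, the reaction energy to +3.9 kcal/mol. The saddle point has C8-S6 at 2.37 Å (bond order 0.37) and C9-O3 at 1.90 Å (bond order 0.45). The 276 steps of its class, computed alike, have a median of 55% for how far the two breaking bonds have come at the saddle point, and eight of ten lie between 53% and 57%; here it is 53% on the mean: this step lies at the lower edge of that span, within a point of its end. These steps split at their median reaction energy, +7.3 kcal/mol: the less uphill half has its saddle points at a median of 54%, the other half at 56%: in this class the bonds have come less far at the saddle points of the less uphill steps; this step is of the less uphill half. From class to class: of the 167 classes computed alike, the third whose median reaction energies are the most downhill (-107.9 kcal/mol to -35.0 kcal/mol) has its classes' saddle points at a median of 26%, the middle third 39%, the third at the uphill end (-7.8 kcal/mol to +38.4 kcal/mol) 51%; this step's class, at +7.3 kcal/mol, is of the last third; for related steps textbooks know this direction, the more downhill the earlier the saddle point, as the Hammond postulate. In this step's class the bonds have come within 2 points of the class's median in eight of ten or more of the steps: so much to allow for on a next step of the class; less far the less uphill that next step is.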